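The bonds to make and break are read off `CC[B:4](CC)[CH2:1]/[CH:9]=[CH:8]/F>>CC[B:4](CC)[C@@H:8](F)[CH:9]=[CH2:1]`: B4-C8 forms and B4-C1 breaks. Boron leaves C1 and arrives at C8, two carbons along the chain, and keeps both of its ethyl groups. C1-C9 rises to a double bond and C9-C8 drops to a single bond, so the alkene moves to the other end of the three-carbon chain. The product `[CH2:1]=[CH:9][C@H:8](F)[B:4](CC)CC` carries boron and fluorine on the same carbon, C8.

One group is changed. In the chloro member, `CC[B:4](CC)[CH2:1]/[CH:9]=[CH:8]/Cl>>CC[B:4](CC)[C@H:8](Cl)[CH:9]=[CH2:1]`, chlorine stands in place of fluorine, and everything else is the same. The varied group sits on C8, an atom that gains a bond in this step, the one to boron. No bond to the halogen is drawn as forming or breaking. Two things are open. How high is the barrier in each member? And what does each transition state look like?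

The barrier comes next. What follows is electronic energy at ωB97M-V/def2-TZVP on geometries from B3LYP-D3(BJ)/def2-SVP in the gas phase wherever nothing else is named, with each barrier counted from the reactant at its lowest located minimum. In the calculation, going from the chloro member to the fluoro member raises the barrier in electronic energy above the reactant at its lowest located minimum at ωB97M-V/def2-TZVP//B3LYP-D3(BJ)/def2-SVP in the gas phase by 1.6 kcal/mol, from 13.2 kcal/mol to 14.8 kcal/mol.

Now the two transition states, side by side. The bond orders are of Wiberg's kind, in the IAO basis and the charges are IAO charges, at B3LYP-D3(BJ)/def2-SVP. The halogen stands on C8, at one end of the new bond. The next bond to ask about is B4-C8, and then B4-C1: how do the two stand against each other in each member? The calculation finds that B4-C8 is further along than B4-C1 at the transition state of the fluoro member, and at the transition state of the chloro member, B4-C8 is further along than B4-C1. Where on the path does each saddle point lie? The transition state is central in both members. And how do the members compare in the progress of each bond and in the charges on B4 and C1? The two members are about the same in the share of its change in bond order that B4-C8 has made, the share of its change in bond order that B4-C1 has made, the charge on B4 and the charge on C1, all at the transition state.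

Now the carbon that carries the halogen. What charge does C8 hold at the saddle point? The charge on C8 at the transition state of the chloro member, -0.18 e, is more negative than that at the transition state of the fluoro member, 0.11 e.

The next question concerns the end of the step, where boron and the halogen share C8 and the alkene has moved. How do the two products stand against their reactants? The reaction energy in electronic energy between the separate, relaxed molecules of the two sides at ωB97M-V/def2-TZVP//B3LYP-D3(BJ)/def2-SVP in the gas phase for the chloro member, -0.5 kcal/mol, is lower than that for the fluoro member, 1.5 kcal/mol.

The barriers can also be read at the level used for the geometries. What do they come to there? The barrier in electronic energy above the reactant at its lowest located minimum at B3LYP-D3(BJ)/def2-SVP in the gas phase for the chloro member, 15.1 kcal/mol, is lower than that for the fluoro member, 16.5 kcal/mol.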